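`C=C[N:4]=[N+:8]=[N-:9].CC(=O)OC[C:6]1=[CH:7]CCC1`

Five atoms, N4, N8, N9, C6 and C7, make up the ring in which the bonds change in `C=C[N:4]=[N+:8]=[N-:9].CC(=O)OC[C:6]1=[CH:7]CCC1>>C=C[N:4]1[N:8]=[N:9][C@@:6]2(COC(C)=O)CCC[C@@H:7]12`. N4, which carries the vinyl group, closes on C7, and the terminal N9 closes on C6, so N4-C7 and N9-C6 are the two new bonds. C6 also carries the acetoxymethyl group, while C7 carries a hydrogen. C7-C6 drops to a single bond, and N4-N8 drops to a single bond as well. As drawn, from left to right, this step is a 1,3-dipolar cycloaddition of an azide to an alkene. How high is the barrier of this step? To which kind of energy does that height belong, and from which point is it counted?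

The setting, unless another is named: electronic energy, ωB97M-V/def2-TZVP//B3LYP-D3(BJ)/def2-SVP, the gas phase, with a barrier measured from the separated molecules. On that footing the calculation finds a barrier that comes to 17.0 kcal/mol in electronic energy above the separated molecules at ωB97M-V/def2-TZVP//B3LYP-D3(BJ)/def2-SVP in the gas phase. Bringing in the zero-point term, the same saddle point shows a barrier that comes to 17.9 kcal/mol in electronic energy with zero-point energy above the separated molecules at ωB97M-V/def2-TZVP//B3LYP-D3(BJ)/def2-SVP in the gas phase. Enthalpy is the next kind of energy, with a barrier that comes to 17.4 kcal/mol in enthalpy above the separated molecules at ωB97M-V/def2-TZVP//B3LYP-D3(BJ)/def2-SVP in the gas phase. Free energy then brings a barrier that comes to 30.7 kcal/mol in free energy (harmonic, 1 atm) above the separated molecules at ωB97M-V/def2-TZVP//B3LYP-D3(BJ)/def2-SVP in the gas phase. The treatment of low modes after Grimme gives each vibration an entropy between that of a harmonic oscillator and that of a free rotor, nearer the rotor the softer the vibration, while zero-point energy and enthalpy stay harmonic. This treatment yields a barrier that comes to 31.5 kcal/mol in free energy (low modes after Grimme, 1 atm) above the separated molecules at ωB97M-V/def2-TZVP//B3LYP-D3(BJ)/def2-SVP in the gas phase. The other standard state comes next, and the harmonic treatment there has a barrier that comes to 28.8 kcal/mol in free energy (harmonic, 1 M) above the separated molecules at ωB97M-V/def2-TZVP//B3LYP-D3(BJ)/def2-SVP in the gas phase. For the same standard state, the low-mode treatment has a barrier that comes to 29.6 kcal/mol in free energy (low modes after Grimme, 1 M) above the separated molecules at ωB97M-V/def2-TZVP//B3LYP-D3(BJ)/def2-SVP in the gas phase.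

From where else can the climb be counted? The complex that the two partners form is a second starting point. Taken from there, the step has a barrier that comes to 21.0 kcal/mol in electronic energy above the complex of the two partners at ωB97M-V/def2-TZVP//B3LYP-D3(BJ)/def2-SVP in the gas phase. Counted from the complex of the two partners the barrier in electronic energy at B3LYP-D3(BJ)/def2-SVP in the gas phase is 5.8 kcal/mol higher than counted from the separated molecules. The depth of the complex is no sharp number here: in a double-zeta basis close partners borrow each other's basis functions, and that lowers both the complex and the transition state by a few kcal/mol against the separated molecules. The same starting point, with free energy, comes with a barrier that comes to 23.0 kcal/mol in free energy (low modes after Grimme, 1 atm) above the complex of the two partners at ωB97M-V/def2-TZVP//B3LYP-D3(BJ)/def2-SVP in the gas phase.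

Where does the step lead? The path ends with a -31.1 kcal/mol reaction energy in electronic energy between the minima at the two ends of the path at ωB97M-V/def2-TZVP//B3LYP-D3(BJ)/def2-SVP in the gas phase. The calculation also shows a -27.7 kcal/mol reaction energy in electronic energy between the minima at the two ends of the path at B3LYP-D3(BJ)/def2-SVP in the gas phase.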